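We begin at the reactant end of the path, where no bond has started to change and two separate molecules stand side by side: `C=[N+]([O-])c1ccccc1` and `C#COC`. With labels on the reacting atoms, the whole step is `c1ccc([N+:7](=[CH2:4])[O-:5])cc1.CO[C:6]#[CH:2]>>CO[C:6]1=[CH:2][CH2:4][N:7](c2ccccc2)[O:5]1`. As drawn, from left to right, this step is a 1,3-dipolar cycloaddition of a nitrone to an alkyne.

What are you looking at on the left? The nitrone offers three reacting atoms in a chain: C4, N7 and O5. C4 is a methylene end, carrying two hydrogens and doubly bonded to N7. N7 bears a formal positive charge and a phenyl group. O5 bears a formal negative charge and has N7 as its one bonded neighbour. Now look at the alkyne. Its two reacting atoms are C6 and C2, joined by a triple bond. C6 carries a methoxy group, attached through that group's oxygen. C2 carries one hydrogen.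

Which atoms meet? Read the labels on the right of the arrow. C4 is bonded to C2 there, and C4-C2 is a new bond. O5 is bonded to C6 there, and O5-C6 is a new bond. You have two bonds forming, then, and each of them links the nitrone to the alkyne. What becomes of the bonds already present? C4-N7 drops to a single bond. C2-C6 drops to a double bond. N7 and O5 are joined by a single line in the drawing at both ends. No bond breaks in the drawn structures, and every atom keeps the neighbours it came with.

What do you have at the product end? The product holds a ring of five atoms: O5, C6, C2, C4 and N7. N7 still carries its phenyl group, now with three single bonds and no formal charge. O5 has lost its formal charge too, and sits between N7 and C6. C6 still carries the methoxy group, and so has two oxygens on it. C2 still has its hydrogen. C4 is a methylene group between N7 and C2.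

And between the two ends? At the saddle point, the reacting atoms form a ring of five atoms.

At B3LYP-D3(BJ)/def2-SVP in the gas phase: electronic energies, counted from the complex of the two partners; a bond's progress is the share made of its change in Wiberg bond order between the path's two ends. The barrier comes to 11.1 kcal/mol, the reaction energy to -54.5 kcal/mol. At the saddle point C4-C2 measures 2.21 Å (bond order 0.31) and O5-C6 measures 2.31 Å (bond order 0.21). There the two forming bonds have come 25% of their way on the mean; in its class, 223 steps computed alike, the median is 31% and eight of ten lie between 28% and 33%: this step lies under the lower end of that span. Cut in two at their median reaction energy, -43.3 kcal/mol, these steps part so: the more downhill half has its saddle points at a median of 29%, the other half at 32%: in this class the bonds have come less far at the saddle points of the more downhill steps; this step is of the more downhill half. Its class beside two others computed alike, in the order of their median reaction energies; each gives that median and the median of how far the bonds have come at the saddle points: this step's own class, 223 steps: -43.3 kcal/mol, 31%; 195 steps of the kind a rearrangement of an isocyanide to a nitrile: -19.3 kcal/mol, 61%; 44 steps of the kind a loss of carbon dioxide from a 1,3,4-oxathiazol-2-one to a nitrile sulfide: +8.6 kcal/mol, 62%. A next step of this step's class has 3 points to allow for around the class's median: eight of ten or more of its steps keep within that; less far the more downhill that next step is.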